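`CC[C@:4]1(c2ccco2)[CH2:1][C:7](=O)[O:8]1`

An ethyl group and a furan ring sit on C4 of `CC[C@:4]1(c2ccco2)[CH2:1][C:7](=O)[O:8]1`, and the same carbon is bonded to the ring oxygen O8 and to the methylene carbon C1. C7 is the carbonyl carbon, bonded to C1 and to O8. The molecule as drawn is a four-membered lactone. Its ring has four bonds, and the two paths share this reactant and differ in which opposite pair of ring bonds breaks. One path, `CC[C@:4]1(c2ccco2)[CH2:1][C:7](=O)[O:8]1>>CC[C:4](c1ccco1)=[O:8].O=[C:7]=[CH2:1]`, breaks C1-C4 and O8-C7. Here C1-C7 rises to a double bond, and C4-O8 rises to a double bond. The products are the ketone `CC[C:4](=[O:8])c1ccco1` and ketene, `C=C=O`. On this path C4 ends as the carbonyl carbon of the ketone, bearing the ethyl group and the furan ring. The other path, `CC[C@@:4]1(c2ccco2)[CH2:1][C:7](=O)[O:8]1>>CC[C:4](c1ccco1)=[CH2:1].O=[C:7]=[O:8]`, breaks C1-C7 and C4-O8. Here C1-C4 rises to a double bond, and O8-C7 rises to a double bond. The products are the alkene `[CH2:1]=[C:4](CC)c1ccco1` and carbon dioxide, `O=[C:7]=[O:8]`. C4 now ends as an alkene carbon with the same two groups, C1 becomes the methylene end of that alkene, and C7 keeps both oxygens. The paths are drawn from mirror images of the lactone, but either enantiomer can take either path.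

From the structures, C4 would be the decisive atom. The forecaster reasoned that the loss of carbon dioxide would start with a stretching C4-O8 bond. A positive charge on C4 would then be stabilised by the furan ring and the ethyl group, and the carboxylate-like fragment would carry the negative charge. Carbon dioxide should be a very stable molecule to release, and the new alkene should be conjugated with the furan ring. The forecaster argued that breaking C1-C4 on the ketene path would put a charge on a methylene carbon with no stabilisation, which is mistaken, since the neighbouring carbonyl group would stabilise a negative charge on C1 as an enolate. Breaking O8-C7 should mean cleaving a strong acyl-oxygen bond with no help from the furan ring. Ketene should also be a high-energy product, and the forecaster took the ketone to recover less from conjugation than the alkene, probably wrongly, since the electron-rich furan ring should conjugate at least as well with a carbonyl group. The forecaster mistakenly judged that the ethyl group and the furan ring would do nothing for the loss of ketene, though they can stabilise a positive charge on C4 on this path too. The forecaster expected that the loss of carbon dioxide would have the lower barrier, by a clear margin.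

The level is ωB97M-V/def2-TZVP//B3LYP-D3(BJ)/def2-SVP in the gas phase and the energies are given in electronic energy, unless something else is named; a barrier is counted from the reactant at its lowest located minimum. The blind forecast that the loss of carbon dioxide path would have the lower barrier holds: the barrier in electronic energy above the reactant at its lowest located minimum at ωB97M-V/def2-TZVP//B3LYP-D3(BJ)/def2-SVP in the gas phase on the loss of a ketene path, 53.0 kcal/mol, is higher than that on the loss of carbon dioxide path, 33.3 kcal/mol. As for the size of the gap between the two barriers, the blind forecast of 13.0 kcal/mol for the gap by which the loss of carbon dioxide path would lie below the other, both barriers taken in electronic energy above the reactant at its lowest located minimum at ωB97M-V/def2-TZVP//B3LYP-D3(BJ)/def2-SVP in the gas phase, came out 6.7 kcal/mol too small.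

Next come the two saddle points, taken one path at a time, with the state of their ring bonds. Bond orders are Wiberg bond orders in the IAO basis, at B3LYP-D3(BJ)/def2-SVP. For the pair C1-C4 and O8-C7, the optimised geometry has lengths of 2.43 Å for C1-C4 and 1.55 Å for O8-C7 at the transition state of the loss of a ketene path. The same structure carries a synchronicity of 0.67 at the transition state of the loss of a ketene path. The two breaking bonds have made 53% of their change in bond order on average at the transition state of the loss of a ketene path. At the transition state of the loss of a ketene path, C1-C4 is further along than O8-C7.

Across the ring, the pair C1-C7 and C4-O8 comes to lengths of 1.68 Å for C1-C7 and 2.32 Å for C4-O8 at the transition state of the loss of carbon dioxide path. This structure carries a synchronicity of 0.47 at the transition state of the loss of carbon dioxide path. The two breaking bonds have made 56% of their change in bond order on average at the transition state of the loss of carbon dioxide path. Within this pair, C4-O8 is further along than C1-C7 at the transition state of the loss of carbon dioxide path.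

With both saddle points described, the two barriers can be set side by side, and the loss of carbon dioxide path is favoured over the loss of a ketene path, of the paths computed. The barrier in electronic energy above the reactant at its lowest located minimum at ωB97M-V/def2-TZVP//B3LYP-D3(BJ)/def2-SVP in the gas phase of the loss of carbon dioxide path lies 19.7 kcal/mol below that of the loss of a ketene path.

How do the two saddle points compare in their bond changes? The mean share of their change in bond order that the two breaking bonds have made at the transition state of the loss of a ketene path, 53%, and that at the transition state of the loss of carbon dioxide path, 56%, are about the same. The synchronicity at the transition state of the loss of carbon dioxide path, 0.47, is smaller than that at the transition state of the loss of a ketene path, 0.67. As for position along the path, the transition state is central in both paths.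

Taking the separated products next, the reaction energy in electronic energy between the separate, relaxed molecules of the two sides at ωB97M-V/def2-TZVP//B3LYP-D3(BJ)/def2-SVP in the gas phase on the loss of a ketene path, 26.4 kcal/mol, is higher than that on the loss of carbon dioxide path, -8.8 kcal/mol. The second pair of barriers comes from the geometry calculation itself: the barrier in electronic energy above the reactant at its lowest located minimum at B3LYP-D3(BJ)/def2-SVP in the gas phase on the loss of carbon dioxide path, 25.3 kcal/mol, is lower than that on the loss of a ketene path, 44.5 kcal/mol.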